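Here is the problem as it is set. We take the reaction `C[O:5][CH3:8].N#[C:4][NH:2]O>>O[NH:2][CH3:8].C[O:5][C:4]#N`, in which the ether `COC` and the hydroxycyanamide `N#CNO` exchange groups to give `CNO` and `COC#N`. How high is the barrier, and what are the lengths of the four changing bonds at the transition state? For the convention of the answer, the level is B3LYP-D3/TZVP in the gas phase and the energies are given in electronic energy, unless something else is named; a barrier is counted from the separate reactants, each as the data set optimised it on its own. The energies are the RGD1 data set's own, at B3LYP-D3/TZVP; the set assigned the saddle point to this reaction with a trained classifier and reports no path followed from it at a DFT level; bond orders and charges are ours, at B3LYP-D3(BJ)/def2-SVP on the data set's geometries.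

Let us begin at the board with the structures. In the ether, O5 carries two methyl groups, and one of them is C8. In the other reactant, N2 carries a hydrogen, a hydroxyl group and the cyano carbon C4. In the products, C8 sits on N2 and C4 sits on O5. So C8-N2 forms, O5-C4 forms, C8-O5 breaks and N2-C4 breaks. These four atoms close a ring of four at the saddle point, and both reactants are neutral and closed-shell as drawn.

What kind of barrier would one guess from that alone? The forecaster reasoned that a methyl group handed over inside so small a ring could not take the linear back-side arrangement that such a transfer would want. It thought that the linear cyano carbon would resist bending when it takes on the oxygen. The forecaster judged both heteroatoms to be weak nucleophiles toward their new carbon partners, and it thought that the hydroxyl group on the nitrogen would weaken that one further. It also expected the exchange to bring no energetic profit, which should push the saddle point up. From all this the forecaster concluded that the barrier should be very high, as it would be for neutral four-centre exchanges.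

For this case the calculation gives a barrier of 77.0 kcal/mol in electronic energy at B3LYP-D3/TZVP in the gas phase (above the separate reactants, each as the data set optimised it on its own). On the height of the barrier: the blind forecast of 60.0 kcal/mol for the barrier in electronic energy at B3LYP-D3/TZVP in the gas phase (above the separate reactants, each as the data set optimised it on its own) lies 17.0 kcal/mol under the calculated value. The balance between the two sides comes out as a reaction energy of -1.9 kcal/mol in electronic energy at B3LYP-D3/TZVP in the gas phase (between the molecules of the two sides, each as the data set optimised it on its own). For the back reaction the calculation gives a reverse barrier of 78.9 kcal/mol in electronic energy at B3LYP-D3/TZVP in the gas phase (above the separate products, each as the data set optimised it on its own).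

Now the geometry of the ring. The forecaster expected the breaking bond from the methyl carbon to the oxygen to be strongly stretched. It expected the new bond from the oxygen to the cyano carbon to be still long, and it pictured the ring as late and tight.

The saddle point of the calculation shows lengths of 2.26 Å for C8-N2 and 1.50 Å for O5-C4 and 2.08 Å for C8-O5 and 1.45 Å for N2-C4 at the transition state. On the breaking bond at the methyl carbon: the forecast of 2.02 Å for C8-O5 is 0.06 Å shorter than the calculated value and counts as a hit. On the new bond at the cyano carbon: the forecast of 1.90 Å for O5-C4 is 0.40 Å longer than the calculated value.

How far has each bond changed in this one picture? Before we put such numbers on the board we note that the bond orders are of Wiberg's kind, in the IAO basis and the charges are IAO charges, at B3LYP-D3(BJ)/def2-SVP on the data set's geometries. On the two bonds at the oxygen: C8-O5 stands at 63% of its change in bond order at the transition state, and O5-C4 stands at 61% of its change in bond order. On the two bonds at the nitrogen: C8-N2 stands at 35% of its change in bond order, and N2-C4 stands at 24% of its change in bond order. Around the cyano carbon, at the transition state, O5-C4 is further along than N2-C4. Around the methyl carbon, at the transition state, C8-O5 is further along than C8-N2. Over the whole ring, on average the four forming and breaking bonds stand at 46% of their change in bond order at the transition state, and this is a central transition state.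

Where does the charge sit in the ring? The calculation puts -0.20 e on C8 at the transition state and -0.34 e on O5, and beside them 0.25 e on C4 and -0.13 e on N2.

Answer: a barrier of 77.0 kcal/mol in electronic energy at B3LYP-D3/TZVP in the gas phase (above the separate reactants, each as the data set optimised it on its own); C8-N2 at 2.26 Å and O5-C4 at 1.50 Å and C8-O5 at 2.08 Å and N2-C4 at 1.45 Å at the transition state.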